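The question is how high the barrier of this step lies, how long its two changing bonds are at the transition state and what that transition state looks like: `C/[CH:2]=[CH:1]/[CH2:6][CH2:9]/[CH:4]=[CH:3]/c1cccc(C#N)c1>>C[C@@H:2]([CH:1]=[CH2:6])[C@@H:3](c1cccc(C#N)c1)[CH:4]=[CH2:9]`.

The forecaster could see the structures, the bonds that change, the level, the medium and what was asked, and it could see no number of the calculation. The reactant is an open chain. C2 carries the methyl group and is double-bonded to C1; C3 carries the aryl ring with its cyano group and is double-bonded to C4. C1 is bonded to the methylene carbon C6, C4 to the methylene carbon C9, and C6-C9 is the single bond between them. As drawn, C2-C3 forms and C6-C9 breaks, while C1-C6 and C9-C4 each rise to a double bond and C2-C1 and C4-C3 each drop to a single bond. As drawn, from left to right, this step is a Cope rearrangement.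

The forecaster reasoned that the step should be endothermic because the aryl ring would lose its conjugation with C3-C4 and both alkenes would end as terminal vinyl groups. It expected this to push the barrier up. Against this, the methyl group on C2 and the aryl group on C3 should offer some delocalization at the termini of the allyl-like fragments and should lower the barrier somewhat. The cyano group was thought to have only a weak effect from its meta position. The forecaster weighed these effects to reach its figure for the barrier. The forecaster reasoned that the aryl group would stabilise the allyl-like fragment at C3. It expected the forming bond C2-C3 to be somewhat longer than the breaking bond C6-C9, and it gave a figure for each. The forecaster concluded that the transition state would be central on the reaction path.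

Now to the calculation. Unless the sentence names something else, read every energy as electronic energy at B3LYP-D3(BJ)/def2-TZVP on geometries from B3LYP-D3(BJ)/def2-SVP in the gas phase and every barrier as measured from the reactant at its lowest located minimum. The energy balance of the step comes to a 7.7 kcal/mol reaction energy between the reactant and the product, each at its lowest located minimum, in electronic energy at B3LYP-D3(BJ)/def2-TZVP//B3LYP-D3(BJ)/def2-SVP in the gas phase. Along the path the bonds change in one stage, and the saddle point has a single imaginary frequency of 447i cm-1. The height of that saddle point comes next. On the geometries optimised at B3LYP-D3(BJ)/def2-SVP, the saddle point's and those of the minima on both sides, the barrier in electronic energy above the reactant at its lowest located minimum in the gas phase comes to 33.8 kcal/mol at B3LYP-D3(BJ)/def2-SVP, 40.0 kcal/mol at B3LYP/6-31G(d), 36.6 kcal/mol at M06-2X/6-311+G(d,p), 39.5 kcal/mol at ωB97X-D/6-311+G(d,p) and 33.1 kcal/mol at B3LYP-D3(BJ)/def2-TZVP. The blind forecast of 35.0 kcal/mol for the barrier in electronic energy above the reactant at its lowest located minimum at B3LYP-D3(BJ)/def2-TZVP//B3LYP-D3(BJ)/def2-SVP in the gas phase lies 1.9 kcal/mol over the calculated value and counts as a hit.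

The next question is what a surrounding medium does to the barrier. The barrier, counted from the reactant at its lowest located minimum, moves by 0.9 kcal/mol on the way from the gas phase into the SMD (solvation model based on density) continuum model of acetonitrile, at B3LYP-D3(BJ)/def2-SVP, in electronic energy: the two values count as about the same. The barrier, counted from the reactant at its lowest located minimum, rises by 1.4 kcal/mol on the way from the gas phase into the SMD (solvation model based on density) continuum model of toluene, at B3LYP-D3(BJ)/def2-SVP, in electronic energy.

Now the geometry. At the saddle point the six reacting atoms form a chair. For the new bond, the product carries a C2-C3 distance of 1.56 Å at the product end of the path, and the saddle point has a C2-C3 distance of 2.17 Å at the transition state. The forecast of 2.25 Å for C2-C3 is 0.08 Å longer than the calculated value and counts as a hit. For the bond that breaks, the reactant carries a C6-C9 distance of 1.55 Å at the reactant end of the path, and the saddle point has a C6-C9 distance of 2.26 Å at the transition state. The forecast of 2.05 Å for C6-C9 is 0.21 Å shorter than the calculated value. C2-C3 at the transition state, 2.17 Å, is shorter than C6-C9, 2.26 Å. The forecast that C2-C3 would be the longer of the two does not hold.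

How far have the bonds come at the saddle point? By bond order is meant the Wiberg bond order in the IAO basis, by charge the IAO charge, at B3LYP-D3(BJ)/def2-SVP. The two bonds of the drawn change show a bond order of 0.42 for C2-C3 at the transition state and a bond order of 0.34 for C6-C9. The two bonds that become double show a bond order of 1.53 for C1-C6 and a bond order of 1.55 for C9-C4. The two bonds that become single show a bond order of 1.38 for C2-C1 and a bond order of 1.34 for C4-C3. C2-C3 stands at 44% of its change in bond order, and C6-C9 stands at 65% of its change in bond order. The two forming and breaking bonds have made 55% of their change in bond order on average. The blind forecast that the transition state would be central holds: this is a central transition state.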